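`CN(C)C(=O)[CH2:3][C:2](=O)[CH:1]=[N+:5]=[N-:6]`

The forecaster thought of one concerted event on seeing these structures: dinitrogen should leave C1 while C3 should shift from C2 across to C1. No carbene would intervene in that picture.

Let us get it on the board. We write the reactant as `CN(C)C(=O)[CH2:3][C:2](=O)[CH:1]=[N+:5]=[N-:6]` and the products as `CN(C)C(=O)[CH2:3][CH:1]=[C:2]=O` and `[N:5]#[N:6]`. C1 carries the diazo group, C2 is the ketone carbon, and C3 is a methylene bearing the dimethylamide group. C3-C1 forms, C3-C2 breaks and C1-N5 breaks, and C2 ends as the middle carbon of a ketene.

Now let us follow the forecaster's thinking a little further. The forecaster judged the methylene on C3 to be a modest migrating group. It reasoned that the amide should offer C3 only limited help during the shift. The forecaster argued that the largest part of the barrier would be the stretching of C1-N5 until C1 became electron-poor enough to pull C3 over. It concluded that loss of nitrogen should lead and that the migration should trail. One would therefore expect C1-N5 to be strongly stretched at the transition state, while C3-C2 should be only moderately elongated. The forecaster reasoned that an alkyl migrant of this kind should fix the height of the barrier. It concluded that advanced nitrogen loss and a migration only beginning would give a central transition state overall.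

We turn to the calculation. Before any height goes on the board, we need one convention: barriers are counted from the reactant at its lowest located minimum; unless something else is named they are given in electronic energy, in the gas phase, at PBE0-D3(BJ)/def2-TZVP//B3LYP-D3(BJ)/def2-SVP. For the overall change we have a -20.8 kcal/mol reaction energy in electronic energy between the separate, relaxed molecules of the two sides at PBE0-D3(BJ)/def2-TZVP//B3LYP-D3(BJ)/def2-SVP in the gas phase. For the step itself the calculation gives a barrier in electronic energy above the reactant at its lowest located minimum at PBE0-D3(BJ)/def2-TZVP//B3LYP-D3(BJ)/def2-SVP in the gas phase that comes to 44.0 kcal/mol. The blind forecast of 27.0 kcal/mol for the barrier in electronic energy above the reactant at its lowest located minimum at PBE0-D3(BJ)/def2-TZVP//B3LYP-D3(BJ)/def2-SVP in the gas phase came out 17.0 kcal/mol too low.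

The transition state carries a single imaginary frequency of 262i cm-1. We take the migrating bond now. On this bond we have C3-C2 at 1.53 Å at the reactant end of the path, and then C3-C2 at 1.60 Å at the transition state. The forecast of 1.70 Å for C3-C2 came out 0.10 Å too long, which counts as a hit.

The bond to the diazo nitrogen is next on the board. Here we have C1-N5 at 1.31 Å at the reactant end of the path, and then C1-N5 at 2.22 Å at the transition state. The forecast of 1.95 Å for C1-N5 came out 0.27 Å too short.

On the forming side the optimised structure has C3-C1 at 2.20 Å, on the way to C3-C1 at 1.52 Å at the product end of the path. We can also watch the motion of the atoms at this point: C1-N5 makes up 72% of the stretching of the three forming and breaking bonds in the imaginary mode, and C3-C1 makes up 24% of the stretching of the three forming and breaking bonds in the imaginary mode. C3-C2 makes up 4% of the stretching of the three forming and breaking bonds in the imaginary mode.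

How far has each bond come? The bond orders are of Wiberg's kind, in the IAO basis and the charges are IAO charges, at B3LYP-D3(BJ)/def2-SVP. We write up C1-N5 with a bond order of 0.20 at the transition state, C3-C2 with a bond order of 0.79 and C3-C1 with a bond order of 0.19. For the departing nitrogen we set N5 with a charge of 0.26 e at the reactant end of the path beside N5 with a charge of 0.05 e at the transition state. In terms of progress, C1-N5 stands at 85% of its change in bond order. C3-C2 stands at 18% of its change in bond order, and C3-C1 stands at 18% of its change in bond order. On average the three forming and breaking bonds stand at 41% of their change in bond order. The blind forecast that the transition state would be central holds: this is a central transition state. With the geometries unchanged, a better level, ωB97M-V/def2-TZVP, gives this step a barrier of 34.5 kcal/mol and a reaction energy of -30.2 kcal/mol.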